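`C[SiH:3](C)[O:1]/[CH:6]=[CH:4]\[CH:7]=[N:5]\C(F)F>>C[SiH:3](C)[N:5](C(F)F)/[CH:7]=[CH:4]\[CH:6]=[O:1]`

`C[SiH:3](C)[O:1]/[CH:6]=[CH:4]\[CH:7]=[N:5]\c1ccccc1>>C[SiH:3](C)[N:5](c1ccccc1)/[CH:7]=[CH:4]\[CH:6]=[O:1]`

One class holds both reactions shown: taken from left to right as drawn, either one is a 1,5-shift of a silyl group from oxygen to nitrogen.

The difluoromethyl member and the phenyl member share a chain of five atoms, O1, C6, C4, C7 and N5, and a silyl group whose silicon, Si3, carries two methyl groups and a hydrogen. On the left-hand side of each reaction stands an imine with N5 as its nitrogen, and Si3 is bonded to O1 at the other end of the chain. On the right-hand side stands an aldehyde with O1 as its oxygen, and N5 is an amine nitrogen bearing Si3. The right-hand side has an N5-Si3 bond that the left-hand side lacks, and the O1-Si3 bond is lost. Within the chain, C7-C4 rises to a double bond and C6-O1 rises to a double bond, while N5-C7 drops to a single bond and C4-C6 drops to a single bond. The one group that is changed is the substituent on N5: difluoromethyl in the difluoromethyl member, phenyl in the phenyl member. N5 is one of the atoms whose bonds change. The group is bonded directly to it on both sides of each reaction, and on the right-hand side it shares N5 with Si3.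

Neither the kind of energy nor the level changes: each number is an electronic reaction energy at B3LYP-D3(BJ)/def2-SVP; two reaction energies within 1.0 kcal/mol of each other are too close to call; otherwise the more negative one is named as the lower; either member's reaction energy is a difference between the reactant and the product, each at its lowest located minimum: right-hand side less left-hand side; in the solvent model no structure is relaxed again: reactants and products stand as optimised in the gas phase. In the gas phase, 0.3 kcal/mol is computed as the reaction energy of the difluoromethyl member, 1.7 kcal/mol as that of the phenyl member: a difference of 1.4 kcal/mol, and the difluoromethyl member lies lower. The reaction energies in a conductor-like polarizable continuum model of acetonitrile are -0.3 kcal/mol (the difluoromethyl member) and 0.6 kcal/mol (the phenyl member): too close to call, the difference being 0.9 kcal/mol. On paper, the phenyl member's reaction forwards and the difluoromethyl member's backwards add up to an exchange, whose energy is the phenyl member's reaction energy less the difluoromethyl member's. As the medium changes, the difluoromethyl member's reaction energy shifts by -0.6 kcal/mol, the phenyl member's by -1.1 kcal/mol; with its sign, the difference is +1.4 kcal/mol before and +0.9 kcal/mol after the change, 0.5 kcal/mol apart. The count for this class covers 32 pairs built from 35 reactions: this change of medium shifts a reaction energy by 1.1 kcal/mol and the difference within a pair by 0.7 kcal/mol, median sizes; in eight pairs out of ten the difference changes by at most 1.5 kcal/mol; 20 pairs can be ranked in the gas phase, and in the conductor-like model of acetonitrile the ranking is unchanged in 17, reversed in none and lost, as too close, in 3; this pair was itself counted. If the pair is a new one of this class, the difference in the gas phase is kept as the estimate in the conductor-like model of acetonitrile, with 1.5 kcal/mol either way covering eight cases out of ten; of the 20 ranked pairs the ranking survives in 17; the 0.7 kcal/mol of a difference compares with 1.1 kcal/mol for a reaction energy on its own: larger, though not double; agreement between the two settings is counted; the accuracy of the continuum model is a separate matter. Held against that rule, this pair's difference changes by 0.5 kcal/mol, within the rule's 1.5 kcal/mol; and a ranking is possible in the gas phase (the difluoromethyl member lower) but not in the conductor-like model of acetonitrile.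

How often such an estimate holds was counted on some computed cases of the class; for further cases it may hold less often.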